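Read the groups off the reaction as drawn, beginning at the reacting atoms: `C/[N:7]=[C:5](\C)[CH-:2][N+:6]#[C:3]c1cc(F)cc(F)c1>>C[n:7]1[c:5](C)[cH:2][n:6][c:3]1-c1cc(F)cc(F)c1`. The step drawn here, read from left to right, is a ring closure of a C-imidoyl nitrile ylide to an imidazole.

What do you find at the two ends of the reactant? On N7 sits a methyl group, and on C3 sits a phenyl ring that carries fluorine at its two meta positions. What stands on the atoms between them? C5 carries a second methyl group, C2 carries one hydrogen, and N6 carries no group at all. Walk along the open chain of `C/[N:7]=[C:5](\C)[CH-:2][N+:6]#[C:3]c1cc(F)cc(F)c1` and you meet N7, C5, C2, N6 and C3. N7 is joined to C5 by a double bond, C5 to C2 by a single bond, C2 to N6 by a single bond, and N6 to C3 by a triple bond. Where are the formal charges? The minus stands on C2 and the plus on N6, on neighbouring atoms, and the molecule as a whole is neutral.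

Which bonds change? One bond forms, C3-N7, and it joins the two ends of the chain. None breaks. Three others change their order. C2-C5, single as drawn, gains double-bond character. C3-N6 drops from a triple bond to a bond of the ring, and C5-N7 drops from a double bond to a bond of the ring.

What is new in `C[c:5]1[cH:2][n:6][c:3](-c2cc(F)cc(F)c2)[n:7]1C`? It is an imidazole, a five-membered ring closed by the new C3-N7 bond, and the formal charges are gone. N7 keeps its methyl group, C3 keeps its fluorinated phenyl ring, and N6 bears its two ring neighbours alone.

The geometries come from B3LYP-D3(BJ)/def2-SVP; the barriers, electronic energies in the gas phase, count from the reactant at its lowest located minimum. The barrier of this step: 1.2 kcal/mol at B3LYP-D3(BJ)/def2-SVP; 1.4 kcal/mol at B3LYP-D3(BJ)/def2-TZVP; the move, +0.2 kcal/mol. The 42 steps of its class computed alike show +0.4 kcal/mol in the median for that change, eight of ten between -0.1 kcal/mol and +0.7 kcal/mol: this step lies inside that span. A small median move, +0.4 kcal/mol: what counts on a next step of this class computed alike is the allowance, 0.5 kcal/mol around the barrier at B3LYP-D3(BJ)/def2-SVP with the median added: it held in eight of ten or more of these steps. For this step the sum is 1.6 kcal/mol and the barrier at B3LYP-D3(BJ)/def2-TZVP 1.4 kcal/mol: 0.2 kcal/mol apart, within the allowance; taken as it is, the barrier at B3LYP-D3(BJ)/def2-SVP misses that at B3LYP-D3(BJ)/def2-TZVP by 0.2 kcal/mol; this step is one of the 42 steps counted.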